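Which bonds have to be made and broken in the step `COC(=O)O[CH2:7][C:4](=O)[CH:5]=[N+:2]=[N-:8]>>COC(=O)O[CH2:7][CH:5]=[C:4]=O.[N:2]#[N:8]`, and what does its computed barrier say for a further step of its class?

As drawn, from left to right, this step is a Wolff rearrangement.

C7-C5 has to form, while C7-C4 and C5-N2 have to break. The reactant `COC(=O)O[CH2:7][C:4](=O)[CH:5]=[N+:2]=[N-:8]` is a diazo ketone. C4 is its carbonyl carbon, bonded to the carbonyl oxygen, to C7 and to C5. C5 carries one hydrogen and the diazo unit, with the formal positive charge on N2 and the formal negative charge on N8. C7 is a methylene carbon bonded to an oxygen of the methyl carbonate group. In the step, C7 passes from C4 to C5, and N2 leaves C5, taking N8 with it as dinitrogen `[N:2]#[N:8]`, in which N2-N8 is drawn as a triple bond. In the ketene `COC(=O)O[CH2:7][CH:5]=[C:4]=O`, C4-C5 rises to a double bond. C4 there has two neighbours, C5 and the oxygen, each joined to it by a double bond, and C5 carries the hydrogen and C7. Neither product carries a formal charge.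

The geometries are those optimised in the gas phase, and a solvent model enters by single-point energies on them; barriers are told in electronic energy, at B3LYP-D3(BJ)/def2-SVP; a barrier is counted from the reactant at its lowest located minimum. From a conductor-like polarizable continuum model of acetonitrile to the SMD (solvation model based on density) continuum model of acetonitrile this step's barrier goes from 46.0 kcal/mol to 46.8 kcal/mol; the shift with the change of model is +0.8 kcal/mol. With 110 steps of this class counted, the shifts centre on a median of +0.6 kcal/mol, with eight of ten inside +0.3 kcal/mol to +0.8 kcal/mol; this step, itself counted, lies at the upper edge of that span. As for a further step of this class, add 0.6 kcal/mol to its barrier in the conductor-like model of acetonitrile to estimate the one in the SMD model of acetonitrile; that estimate has a margin of 0.3 kcal/mol, the farthest that the span runs from its median; the margin is on the shift alone, not on how true either model is. Carried out on this step, the rule gives 46.0 kcal/mol plus 0.6 kcal/mol, that is 46.6 kcal/mol, beside 46.8 kcal/mol computed in the SMD model of acetonitrile, and that leaves 0.2 kcal/mol, inside the margin; the barrier in the conductor-like model of acetonitrile, left as it is, lies 0.8 kcal/mol from the value computed in the SMD model of acetonitrile. On the same geometries the more reliable ωB97M-V/def2-TZVP puts this step's gas-phase barrier 8.6 kcal/mol lower than B3LYP-D3(BJ)/def2-SVP does.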